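In `Fc1cc(F)cc([C@@H:5]([O:4][CH:7]=[CH2:1])[CH:6]=[CH2:2])c1` the carbon C5 carries three things: the difluorophenyl ring, the ether oxygen O4 and the vinyl group that begins at C6. On the other side of O4 stands a second vinyl unit, C7 joined to C1. The two methylene ends, C1 and C2, bear nothing but hydrogen. On the way to `Fc1cc(F)cc(/[CH:5]=[CH:6]/[CH2:2][CH2:1][CH:7]=[O:4])c1` the bond C1-C2 forms and O4-C5 breaks. C7-O4 rises to a double bond, and C5-C6 rises to a double bond next to the ring, while C1-C7 and C2-C6 drop to single bonds. The reacting atoms form a ring of six atoms at the transition state, in a chair shape.

From the structures alone, the forecaster reasoned that the aryl group on C5 would stabilise that carbon by conjugation as its bond to oxygen lengthens. The fluorine atoms were expected to blunt this help without removing it. The forecaster concluded that the barrier should come out below that of the unsubstituted parent. For the reaction energy, the forecaster argued that the trade of an ether linkage and an alkene for a carbonyl group and a carbon-carbon single bond should release energy, and that conjugation of the new alkene with the ring should add to it.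

For the convention, what follows is electronic energy at ωB97M-V/def2-TZVP on geometries from B3LYP-D3(BJ)/def2-SVP in the gas phase wherever nothing else is named, with each barrier counted from the reactant at its lowest located minimum. The saddle point then stands at a barrier of 31.1 kcal/mol in electronic energy above the reactant at its lowest located minimum at ωB97M-V/def2-TZVP//B3LYP-D3(BJ)/def2-SVP in the gas phase. On the height of the climb, the blind forecast of 25.0 kcal/mol for the barrier in electronic energy above the reactant at its lowest located minimum at ωB97M-V/def2-TZVP//B3LYP-D3(BJ)/def2-SVP in the gas phase was 6.1 kcal/mol too low. The blind forecast of -22.0 kcal/mol for the reaction energy in electronic energy between the separate, relaxed molecules of the two sides at ωB97M-V/def2-TZVP//B3LYP-D3(BJ)/def2-SVP in the gas phase was 2.1 kcal/mol too low.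

The same saddle point can be quoted in other kinds of energy. As a start, going from electronic energy to electronic energy with zero-point energy at B3LYP-D3(BJ)/def2-SVP in the gas phase lowers the barrier, counted from the reactant at its lowest located minimum, by 1.4 kcal/mol. Next in the series, going from electronic energy to enthalpy at B3LYP-D3(BJ)/def2-SVP in the gas phase lowers the barrier, counted from the reactant at its lowest located minimum, by 1.7 kcal/mol. The free energy of activation is the difference in free energy between the transition state and the reactant, the quantity that enters a rate expression. With the thermal terms included, the calculation yields a barrier of 30.0 kcal/mol in free energy (low modes after Grimme, 1 atm) above the reactant at its lowest located minimum at ωB97M-V/def2-TZVP//B3LYP-D3(BJ)/def2-SVP in the gas phase. At the other standard state the value is a barrier of 30.0 kcal/mol in free energy (low modes after Grimme, 1 M) above the reactant at its lowest located minimum at ωB97M-V/def2-TZVP//B3LYP-D3(BJ)/def2-SVP in the gas phase.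

There remains the question of where the count begins. For this the optimised path supplies a barrier of 29.3 kcal/mol in electronic energy above the minimum at the reactant end of the path at ωB97M-V/def2-TZVP//B3LYP-D3(BJ)/def2-SVP in the gas phase.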